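Look first at what sits on the atoms that are going to react. In `[CH2:8]=[CH:7][C:9](=[CH2:3])OC(C)=O` the acetoxy group sits on C9, and C9 is bonded to the methylene end C3 and to C7. C7 in turn is bonded to the other methylene end, C8, which carries no substituent. In `C[C:4](C)=[CH:5][N+](=O)[O-]` C4 carries two methyl groups, and C5 carries the nitro group and one hydrogen. Here is the reaction as drawn: `CC(=O)O[C:9]([CH:7]=[CH2:8])=[CH2:3].C[C:4](C)=[CH:5][N+](=O)[O-]>>CC(=O)O[C:9]1=[CH:7][CH2:8][C@H:5]([N+](=O)[O-])[C:4](C)(C)[CH2:3]1`. As drawn, from left to right, this step is a Diels-Alder reaction. Two bonds form, C8-C5 and C3-C4, and a ring of six carbons closes. C7-C9 rises to a double bond, while C8-C7, C9-C3 and C5-C4 each drop to a single bond.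

How high is the barrier to all this? And what do you mean by "the barrier": which kind of energy, counted from where? Let us fix a starting convention: the level is ωB97M-V/def2-TZVP//B3LYP-D3(BJ)/def2-SVP in the gas phase, the energies are given in electronic energy and a barrier is counted from the separated molecules, unless something else is named. The saddle point then carries a 19.3 kcal/mol barrier above the separated molecules, in electronic energy at ωB97M-V/def2-TZVP//B3LYP-D3(BJ)/def2-SVP in the gas phase.

Now walk through the kinds of energy. The next entry is a 21.1 kcal/mol barrier above the separated molecules, in electronic energy with zero-point energy at ωB97M-V/def2-TZVP//B3LYP-D3(BJ)/def2-SVP in the gas phase. What about enthalpy? There you find a 20.2 kcal/mol barrier above the separated molecules, in enthalpy at ωB97M-V/def2-TZVP//B3LYP-D3(BJ)/def2-SVP in the gas phase. And free energy? The calculation puts the same saddle point at a 36.0 kcal/mol barrier above the separated molecules, in free energy (harmonic, 1 atm) at ωB97M-V/def2-TZVP//B3LYP-D3(BJ)/def2-SVP in the gas phase.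

What are low modes after Grimme? Each vibration's entropy is placed between that of a harmonic oscillator and that of a free rotor, the softer the vibration the closer to the rotor, while zero-point energy and enthalpy stay harmonic. That treatment brings a 36.1 kcal/mol barrier above the separated molecules, in free energy (low modes after Grimme, 1 atm) at ωB97M-V/def2-TZVP//B3LYP-D3(BJ)/def2-SVP in the gas phase.

The standard state remains. The harmonic treatment now gives a 34.1 kcal/mol barrier above the separated molecules, in free energy (harmonic, 1 M) at ωB97M-V/def2-TZVP//B3LYP-D3(BJ)/def2-SVP in the gas phase. The Grimme treatment gives a 34.2 kcal/mol barrier above the separated molecules, in free energy (low modes after Grimme, 1 M) at ωB97M-V/def2-TZVP//B3LYP-D3(BJ)/def2-SVP in the gas phase.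

From where do you count? Take the other starting point, and the saddle point stands at a 26.2 kcal/mol barrier above the complex of the two partners, in electronic energy at ωB97M-V/def2-TZVP//B3LYP-D3(BJ)/def2-SVP in the gas phase. From the same complex you also get a 29.8 kcal/mol barrier above the complex of the two partners, in free energy (low modes after Grimme, 1 atm) at ωB97M-V/def2-TZVP//B3LYP-D3(BJ)/def2-SVP in the gas phase. At the geometry level, counted from the complex of the two partners the barrier in electronic energy at B3LYP-D3(BJ)/def2-SVP in the gas phase is 8.0 kcal/mol higher than counted from the separated molecules. The depth of the complex is no sharp number here: in a double-zeta basis close partners borrow each other's basis functions, and that lowers both the complex and the transition state by a few kcal/mol against the separated molecules.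

Where does the step lead? The step has a reaction energy that comes to -39.2 kcal/mol between the minima at the two ends of the path, in electronic energy at B3LYP-D3(BJ)/def2-SVP in the gas phase. The same path has a reaction energy that comes to -43.6 kcal/mol between the minima at the two ends of the path, in electronic energy at ωB97M-V/def2-TZVP//B3LYP-D3(BJ)/def2-SVP in the gas phase.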